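What does the transition state of the step `COC(=O)Oc1ccc([C:5]#[N+:4][S-:9])cc1.Br[C:2]#[CH:6]>>COC(=O)Oc1ccc(-[c:5]2[n:4][s:9][cH:6][c:2]2Br)cc1` look like, and how high is its barrier? The forecaster could see the structures, the bonds that change, the level, the medium and the question, and it could see no number of the calculation.

As drawn, from left to right, this step is a 1,3-dipolar cycloaddition of a nitrile sulfide to an alkyne. Partner A is `COC(=O)Oc1ccc([C:5]#[N+:4][S-:9])cc1`, which bears N4, C5 and S9, and partner B is `[CH:6]#[C:2]Br`, which bears C2 and C6. In partner A, C5 carries the benzene ring with the methyl carbonate group, a triple bond joins C5 to N4, and N4 is joined to S9, with a formal positive charge on N4 and a formal negative charge on S9. In partner B, a triple bond joins C2 to C6, C2 carries the bromine and C6 carries the hydrogen. Two new bonds form, C5-C2 and S9-C6. The product holds a five-membered ring in which nitrogen and sulfur stand side by side, with the bromine and the aryl group on neighbouring carbons.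

The forecaster reasoned that the dipole was reactive. It reasoned that the product would gain stabilization and that two pi bonds would be traded for two sigma bonds. It concluded that the step should be strongly exothermic and that the transition state should sit early, with both new bonds still long. The forecaster guessed a figure for the barrier on the same grounds. The forecaster reasoned that C5-C2 should be the shorter contact because both of its atoms were second-row. It expected S9-C6 to be the longer contact because sulfur was the larger atom and its bond to carbon should be intrinsically longer. It guessed a length for each bond at such an early transition state.

Now the calculation. The path has a single stage. For the energies, energies are given in electronic energy at ωB97X-D/def2-TZVP//B3LYP-D3(BJ)/def2-SVP in the gas phase, unless something else is named, and a barrier is counted from the separated molecules. The orbitals of the separated partners come first. Partner A has the HOMO of partner A at -5.7 eV at B3LYP-D3(BJ)/def2-SVP and the LUMO of partner A at -1.9 eV at B3LYP-D3(BJ)/def2-SVP. Partner B has the HOMO of partner B at -7.4 eV at B3LYP-D3(BJ)/def2-SVP and the LUMO of partner B at 0.0 eV at B3LYP-D3(BJ)/def2-SVP. The gap from the HOMO of partner A to the LUMO of partner B at B3LYP-D3(BJ)/def2-SVP, 5.7 eV, and the gap from the HOMO of partner B to the LUMO of partner A at B3LYP-D3(BJ)/def2-SVP, 5.5 eV, are about the same.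

The step as drawn comes with a reaction energy of -87.7 kcal/mol in electronic energy between the separate, relaxed molecules of the two sides at ωB97X-D/def2-TZVP//B3LYP-D3(BJ)/def2-SVP in the gas phase. The energy of the saddle point splits into distortion and interaction. In that breakdown, the 11.7 kcal/mol of electronic energy to distort partner A, the 10.7 kcal/mol of electronic energy to distort partner B and the electronic interaction energy of -14.8 kcal/mol between them add up to the barrier of 7.6 kcal/mol in electronic energy above the separated molecules at B3LYP-D3(BJ)/def2-SVP in the gas phase. For the height of the saddle point, the calculation gives a barrier in electronic energy above the separated molecules at ωB97X-D/def2-TZVP//B3LYP-D3(BJ)/def2-SVP in the gas phase that comes to 13.8 kcal/mol. The blind forecast of 13.0 kcal/mol for the barrier in electronic energy above the separated molecules at ωB97X-D/def2-TZVP//B3LYP-D3(BJ)/def2-SVP in the gas phase came out 0.8 kcal/mol too low, which counts as a hit.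

Next comes the geometry of the saddle point. The optimised structure has a C5-C2 distance of 2.39 Å at the transition state. The forecast of 2.25 Å for C5-C2 came out 0.14 Å too short, which counts as a hit. For the sulfur contact, the same structure has an S9-C6 distance of 2.66 Å. The forecast of 2.45 Å for S9-C6 came out 0.21 Å too short. For scale, the finished bonds stand at a C5-C2 distance of 1.45 Å at the product end of the path and an S9-C6 distance of 1.72 Å.

Charge is the next question, and the bond orders are of Wiberg's kind, in the IAO basis and the charges are IAO charges, at B3LYP-D3(BJ)/def2-SVP. Between the partners, partner A has given up 0.11 e of charge at the transition state, and partner B has taken up 0.11 e of charge at the transition state. Of the atoms, the path shows S9 with a charge of -0.11 e at the reactant end of the path and then S9 with a charge of 0.05 e at the transition state. On the other partner it shows C2 with a charge of -0.18 e at the reactant end of the path and then C2 with a charge of -0.22 e at the transition state.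

Last comes the look of the transition state. The forming bonds stand at a C5-C2 bond order of 0.20 and an S9-C6 bond order of 0.25. Of the bonds drawn triple in the partners, the structure has a C5-N4 bond order of 2.19 and a C2-C6 bond order of 2.59. C5-C2 has covered 17% of the way to its product bond order, and S9-C6 has covered 20% of the way to its product bond order. At the transition state, S9-C6 and C5-C2 are about equally far along. The two forming bonds have made 19% of their change in bond order on average at the transition state. The blind forecast that the transition state would be early holds: the saddle point is early.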